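The forecaster pictured electrons running around a ring of six atoms on seeing `FC(F)(F)[C:8]([O:2][C@H:4](c1ccc(Br)cc1)[CH:5]=[CH2:6])=[NH:1]>>FC(F)(F)[C:8](=[O:2])[NH:1][CH2:6]/[CH:5]=[CH:4]\c1ccc(Br)cc1`. The step drawn here, read from left to right, is a [3,3]-sigmatropic rearrangement of an allylic imidate to an amide (the Overman type).

The six atoms in play are N1, C8, O2, C4, C5 and C6. The left structure has O2 bonded to C4 and to C8, a double bond between N1 and C8, and a terminal alkene from C5 to C6. C4 bears the bromophenyl ring and C8 bears the trifluoromethyl group. In the right structure N1-C6 forms and O2-C4 breaks. C8-O2 rises to a double bond and N1-C8 drops to a single bond. Along the carbon chain, C4-C5 rises to a double bond and C5-C6 drops to a single bond.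

The forecaster reasoned from these two groups toward the saddle point. The bromophenyl ring should spread out the positive charge gathering on C4 as O2-C4 loosens, so the breaking bond should be advanced at the saddle point. The trifluoromethyl group should pull electron density away from N1, which would make N1 a weaker nucleophile toward C6. The forecaster argued that this weakness would keep the forming N1-C6 bond long and push the barrier up. The forecaster concluded that the forming bond would be longer than the breaking bond at the saddle point. The forecaster assumed that both bond changes would be at a like stage there, and it judged the transition state central.

Now to the calculation, starting with the climb. What follows is free energy (low modes after Grimme, 1 atm) at ωB97X-D/def2-SVP on geometries from B3LYP-D3(BJ)/def2-SVP in the gas phase, with each barrier counted from the minimum at the reactant end of the path, wherever nothing else is named. This step's numbers are for its chair transition state. The step comes out with a 36.6 kcal/mol barrier at ωB97X-D/def2-SVP//B3LYP-D3(BJ)/def2-SVP in the gas phase, in free energy (low modes after Grimme, 1 atm), above the minimum at the reactant end of the path. The blind forecast of 27.0 kcal/mol for the barrier in free energy (low modes after Grimme, 1 atm) above the minimum at the reactant end of the path at ωB97X-D/def2-SVP//B3LYP-D3(BJ)/def2-SVP in the gas phase turned out 9.6 kcal/mol too low. The whole step carries a reaction energy of -21.7 kcal/mol at ωB97X-D/def2-SVP//B3LYP-D3(BJ)/def2-SVP in the gas phase, in free energy (low modes after Grimme, 1 atm), between the minima at the two ends of the path.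

The structure at the top of the climb has a single imaginary frequency of 322i cm-1. Of the stretching of the two forming and breaking bonds in the imaginary mode, N1-C6 makes up 52%.

Next comes the question of how far each bond has come. Bond orders are Wiberg bond orders in the IAO basis and charges are IAO charges, at B3LYP-D3(BJ)/def2-SVP. The saddle point has an N1-C6 bond order of 0.24 at the transition state and an O2-C4 bond order of 0.32. N1-C6 has made 24% of its change in bond order, and O2-C4 has made 64% of its change in bond order. The two bond changes are thus further apart than the forecaster assumed when it put them at a like stage. On average the two forming and breaking bonds stand at 44% of their change in bond order. The blind forecast that the transition state would be central holds: this is a central transition state. At the transition state, N1-C6 is less advanced than O2-C4, and along the path O2-C4 changes before N1-C6. The path has a single stage.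

Around the imidate carbon the saddle point has a C8-O2 bond order of 1.39 at the transition state and an N1-C8 bond order of 1.57. Along the carbon chain stand a C4-C5 bond order of 1.34 and a C5-C6 bond order of 1.59. Among the charges, the calculation has a charge of -0.32 e on O2 at the reactant end of the path and a charge of -0.46 e on O2 at the transition state. For the terminal carbon the pair is a charge of -0.28 e on C6 at the reactant end of the path and a charge of -0.16 e on C6 at the transition state.

Last come the distances of the two bonds that break and form. The bond to be broken starts with an O2-C4 distance of 1.45 Å at the reactant end of the path, and the saddle point has an O2-C4 distance of 2.05 Å at the transition state. The forecast of 2.10 Å for O2-C4 turned out 0.05 Å too long, which counts as a hit. The new bond ends with an N1-C6 distance of 1.45 Å at the product end of the path, and the saddle point has an N1-C6 distance of 2.32 Å at the transition state. The forecast of 2.30 Å for N1-C6 turned out 0.02 Å too short, which counts as a hit.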